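Bonds to change in `COB(OC)[C@H]1[C@H](C)[C@@H:5]2[N:9]=[N:7][C@@:4]1(C)[N:8]=[N:6]2>>COB(OC)[C@H]1[C@H](C)[CH:5]=[N:9][N:7]=[C:4]1C.[N:6]#[N:8]`: C4-N8 and N6-C5 break, and no new pair of atoms gets joined. In the starting molecule, C4 and C5 are connected by three separate links. One link is N7 and N9, double-bonded to each other, with N7 sitting on C4 and N9 on C5. Another is N8 and N6, again a nitrogen-nitrogen double bond, with N8 on C4 and N6 on C5. The third link is a pair of saturated carbons. C4 carries a methyl group and C5 a hydrogen. The carbon of that pair attached to C4 has a hydrogen and a dimethoxyboryl group, with boron directly on the ring carbon. The carbon attached to C5 has a hydrogen and a methyl group. Freed from C4 and C5, N8 and N6 leave as dinitrogen, and N8-N6 rises to a triple bond. In what remains, C4-N7 rises to a double bond, C5-N9 rises to a double bond, and N9-N7 drops to a single bond. The product has one ring of six atoms, four carbons and two adjacent nitrogens, with two carbon-nitrogen double bonds.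

For this reaction's class there is a card (the numbers of one class's reactions, counted together), made from 30 reactions that we computed ourselves; as drawn, each is a retro-Diels-Alder loss of dinitrogen from the bridged adduct of an azine and an alkene or allene; all of them start from the adduct of 3-methyl-1,2,4,5-tetrazine and an (E)-1,2-disubstituted alkene. A barrier counts from the minimum at the reactant end of the path; all energies are electronic, at ωB97M-V/def2-TZVP//B3LYP-D3(BJ)/def2-SVP in the gas phase. The card's barriers have a median of 12.0 kcal/mol; eight of ten lie between 11.4 kcal/mol and 13.0 kcal/mol. Tried on its own members, each left out in turn, the median of the others misses the calculated barrier by 0.6 kcal/mol on the mean; 100% of these estimates lie within two kcal/mol. Estimated from the other members alone, this reaction's barrier is 12.0 kcal/mol. The calculation on this reaction itself puts the barrier at 13.4 kcal/mol. The range of eight in ten of the card's barriers has this one over its upper end. The estimate stands 1.4 kcal/mol too low, which is larger than the 0.6 kcal/mol that the card errs by on the mean. The two breaking bonds go by length on the card: the shorter of each reaction with the shorter ones, the longer with the longer; at the saddle point, the shorter breaking bond (N6-C5 here) spans 1.77 Å to 1.81 Å over the card's middle eight tenths, is estimated at 1.79 Å and calculated at 1.80 Å; the longer breaking bond (C4-N8 here) spans 1.81 Å to 1.85 Å over the card's middle eight tenths, is estimated at 1.83 Å and calculated at 1.84 Å.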